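I start at the metal. `[Pd+:4]([c:1]1cc([nH]n1)C(=O)N(CC1CCC1)Cc1c2cc[nH]c2ccc1)(<-[OH:3][B-:2](O)(O)[c:5]1sccc1)<-[P:6](C(C)C)(C(C)C)C(C)C>>[Pd:4](<-[OH:3][B:2](O)O)([c:5]1sccc1)(<-[P:6](C(C)C)(C(C)C)C(C)C)[c:1]1n[nH]c(C(=O)N(CC2CCC2)Cc2cccc3[nH]ccc32)c1` Pd4 holds the pyrazole ring through C1 and takes O3 of the borate as a dative donor. Pd4 carries triisopropylphosphine through P6. The far end of the pyrazole carries an amide, with a cyclobutylmethyl group and an indolylmethyl group on its nitrogen. At B2 I count O3, further hydroxyl groups and the thiophene ring through C5. C5 already touches Pd4 at the start, though the drawing shows no bond between the two. What happens here is the transmetalation of an aryl boronate to palladium. I track the atoms around C5. Pd4-C5 forms and C5-B2 breaks. In the end form Pd4 carries C1, C5, O3 and P6, and the boron fragment stays on the metal through O3. The source of both energies and geometries is a neural network potential, OrbMol v2. I set down the blind forecast before any result.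

The forecaster read the start as a zwitterion, a cationic palladium held by O3 of an anionic borate, with the ring through palladium, O3, boron and C5 already formed and little reorganisation needed. The electron-rich thiophene seemed a strong carbon nucleophile, and its bond to the anionic boron seemed weak, so the shift looked easy. The main cost, in the forecaster's view, was turning the loose contact at C5 into a true bond opposite the strongly donating phosphine while boron began to flatten, which pointed to a modest barrier. The saddle was placed early, for the step looked strongly downhill: the gas phase rewarded the collapse of charge separation as the borate became neutral boric acid and palladium gained a covalent carbon bond. Against that, the forecaster weighed O3 turning into a weak donor and the carbon ligands ending side by side on the metal. At the saddle, the forecaster pictured the distance from palladium to C5 contracted but still longer than its final value, and the bond from C5 to boron stretched part of the way.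

Now I read the calculation. The potential imitates ωB97M-V in def2-TZVPD. I take the energies first. The scale is gas-phase electronic energy, from the first minimum. The step climbs a 13.4 kcal/mol barrier. The path was traced from a single initial conformer. The forecast of 9.0 kcal/mol for the barrier ended up 4.4 kcal/mol too low. The step ends 1.4 kcal/mol below its start. For end minus start the forecast was -16.0 kcal/mol, 14.6 kcal/mol too low. The end form faces a barrier of 14.8 kcal/mol for the way back.

Now I turn to the geometry. At the saddle point the four atoms on Pd4 pair off, C5 across from P6 and O3 across from C1. How far has the new bond come? Pd4-C5 reads 2.12 Å in the transition state, against 2.37 Å in the form it leaves and 2.04 Å in the form it reaches. For the forming bond at the transition state the forecast stood at 2.20 Å, 0.08 Å too long. How far has the old bond stretched? In the form it leaves C5-B2 is 1.65 Å, at the saddle point 2.08 Å. The guess for the breaking bond at the saddle point, 1.90 Å, lay 0.18 Å too short. I check the remaining atoms on the metal. Pd4-C1 keeps the value 1.96 Å from start to end. Pd4-P6 reads 2.31 Å in the transition state, against 2.25 Å in the form it leaves and 2.37 Å in the form it reaches. The angle C1-Pd4-O3 goes from 169° through 169° in the transition structure to 176°. At boron I follow the oxygens. The total of the angles between the oxygens at B2 moves from 330° through 346° at the transition state to 360°. That completes the path in hand. The earlier and later steps of the cycle were left out.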